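The forecaster in this case could see the drawn structures, the bonds that change, the level of theory and the medium, and it could see no number from the calculation. Every energy and every distance at the saddle point lay outside its view. The step is drawn as `C=[CH:1][NH:3][CH:4](N)[CH:6]=O>>[H]/[N:3]=[CH:4]/N.C=[CH:1][CH:6]=O`. In the reactant, C1 is the inner carbon of a vinyl group and is bonded to N3. N3 is bonded to C4, and C4 also bears an amino group and the formyl carbon C6. Read from the drawing, C6-C1 forms, while C4-C6 and N3-C1 break, and the formyl group passes from C4 to C1. The bond between C4 and N3 rises to a double bond, which leaves one fragment with two nitrogens on one carbon and the other with an aldehyde joined to a vinyl group. The atoms C1, N3, C4 and C6 make up the ring of four atoms at the transition state.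

The forecaster judged that a four-centre shift of this kind would be geometrically tight and electronically poorly matched. It reasoned that such a shift would stay costly even with stable fragments at the end of it. Some help should come from the substituents. The forecaster expected the two nitrogens to stabilize positive character at C4 as C4-C6 stretched. It expected the carbonyl of the formyl group to accommodate negative charge at C6 during the transit. The vinyl group should let C1 reorganize its pi bonding as it exchanged a nitrogen neighbor for a carbon one. Yet the forecaster argued that a bond made and a bond broken at the same carbon would force a tight geometry. The forecaster concluded that the help would be partial, and it guessed a definite figure for the barrier from that balance. The forecaster expected C6-C1 to be long at the transition state, and it expected N3-C1 to be stretched beyond a normal single bond yet short of separation. The forecaster reasoned that both bonds would be partly made and partly broken, and it concluded that the transition state should be central along the path.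

The calculation can now be taken item by item. The level is ωB97M-V/def2-TZVP//B3LYP-D3(BJ)/def2-SVP in the gas phase and the energies are given in electronic energy, unless something else is named; a barrier is counted from the minimum at the reactant end of the path. The two ends of the path are separated by a reaction energy in electronic energy between the minima at the two ends of the path at ωB97M-V/def2-TZVP//B3LYP-D3(BJ)/def2-SVP in the gas phase that comes to -3.5 kcal/mol. The climb to the saddle point comes out as a 99.2 kcal/mol barrier in electronic energy above the minimum at the reactant end of the path at ωB97M-V/def2-TZVP//B3LYP-D3(BJ)/def2-SVP in the gas phase. The blind forecast of 52.0 kcal/mol for the barrier in electronic energy above the minimum at the reactant end of the path at ωB97M-V/def2-TZVP//B3LYP-D3(BJ)/def2-SVP in the gas phase was 47.2 kcal/mol too low.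

The geometry comes next, beginning with the new bond. The path ends with C6-C1 measuring 1.47 Å at the product end of the path, and the optimised saddle point has C6-C1 measuring 1.78 Å at the transition state. The forecast of 2.10 Å for C6-C1 was 0.32 Å too long. The bond from N3 to C1 starts with N3-C1 measuring 1.40 Å at the reactant end of the path and then stands with N3-C1 measuring 1.94 Å at the transition state. The forecast of 1.90 Å for N3-C1 was 0.04 Å too short, which counts as a hit. The other breaking bond has C4-C6 measuring 1.54 Å at the reactant end of the path and then C4-C6 measuring 1.71 Å at the transition state. C4-C6 at the transition state, 1.71 Å, is shorter than C6-C1, 1.78 Å.

For the state of these bonds, the charges are IAO charges and the bond orders are of Wiberg's kind, in the IAO basis, at B3LYP-D3(BJ)/def2-SVP. The computed saddle point carries a C6-C1 bond order of 0.61 at the transition state, a C4-C6 bond order of 0.63 and an N3-C1 bond order of 0.43. Between N3 and C4 it has a C4-N3 bond order of 1.17. C6-C1 has made 56% of its change in bond order, and C4-C6 has made 32% of its change in bond order. N3-C1 has made 62% of its change in bond order. N3-C1 is further along than C4-C6 at the transition state. The path runs in one stage, with a synchronicity of 0.82 at the transition state. The three forming and breaking bonds have made 50% of their change in bond order on average at the transition state. As to where the saddle point lies along the path, the blind forecast that the transition state would be central holds: the saddle point is central.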